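The 3-chlorophenyl member: `Clc1cccc(C2([S@@H+:6][SiH2-:1])CC2)c1>>Clc1cccc(C2([S:6][SiH3:1])CC2)c1`
The tert-butyl member: `CC(C)(C)C1([S@@H+:6][SiH2-:1])CC1>>CC(C)(C)C1([S:6][SiH3:1])CC1`

Read from left to right, both reactions drawn here are of one class: each is a shift of a hydrogen from sulfur to silicon in the Lewis adduct of a silylene with a single thiol molecule, the second half of the insertion into the S-H bond, computed in the gas phase.

Same in both: the reacting core. As drawn, sulfur S6 has three bonds, to Si1, to H6 and to a carbon of a cyclopropane ring, and it bears a formal plus charge. Si1 bears a formal minus charge and also carries two hydrogens of its own. The cyclopropane ring has three carbons and stays intact. In both reactions S6-H6 breaks and Si1-H6 forms. Si1 and S6 are bonded on both sides of the arrow. Each product is a neutral sulfide: S6 has two bonds, to Si1 and to the ring carbon, Si1 has three hydrogens, and the formal charges are gone.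

What differs is one group, on the ring carbon bonded to S6. That carbon gains and loses no bond as drawn. In the 3-chlorophenyl member the group is a phenyl ring with chlorine meta to the point of attachment. In the tert-butyl member it is a tert-butyl group, attached through its central carbon. Neither group touches S6 directly: the ring carbon stands between the group and S6, and S6 stands between the ring carbon and Si1. The group itself is untouched by the step.

The level B3LYP-D3(BJ)/def2-SVP and the gas phase apply to every barrier here; each structure is optimised at B3LYP-D3(BJ)/def2-SVP, and the harmonic frequencies are computed on it at the same level; a barrier means, for both members, the height above the reactant at its lowest located minimum; gaps of 1.0 kcal/mol or less are left uncalled; a free energy here means 298.15 K and an ideal gas at 1 atm for every molecule.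

In electronic energy the calculation gives 15.1 kcal/mol for the 3-chlorophenyl member and 17.5 kcal/mol for the tert-butyl member; between the two lies a gap of 2.4 kcal/mol, the 3-chlorophenyl member being the lower.

In free energy one finds a barrier of 12.7 kcal/mol for the 3-chlorophenyl member and of 15.2 kcal/mol for the tert-butyl member: the two lie 2.5 kcal/mol apart, and the 3-chlorophenyl member has the lower barrier.

With the change of the kind of energy the 3-chlorophenyl member's barrier moves by -2.4 kcal/mol and the tert-butyl member's by -2.3 kcal/mol; taken as the tert-butyl member's barrier less the 3-chlorophenyl member's, the gap is +2.4 kcal/mol in electronic energy and +2.5 kcal/mol in free energy, a move of 0.1 kcal/mol.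

Among 123 counted pairs that 117 reactions of the class form, the same change of the kind of energy moves a barrier by 2.3 kcal/mol in the median and a pair's gap by 0.4 kcal/mol, sizes without sign; eight of ten gaps move by 0.9 kcal/mol or less; of the 50 pairs with a called gap in electronic energy the order is the same in free energy for 41, the other way round for none and too close to call for 9; this pair is one of those counted.

For a further pair of this class, the gap in free energy is estimated as the gap in electronic energy, plus or minus 0.9 kcal/mol in eight cases of ten; a single barrier is another matter: its median move, 2.3 kcal/mol, is at least twice the gap's, 0.4 kcal/mol; the 0.9 kcal/mol comes from the spread of the gaps' moves and says nothing of the error of the harmonic treatment.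

Here the gap moves by 0.1 kcal/mol, which is within the allowance of 0.9 kcal/mol; the 3-chlorophenyl member has the lower barrier in electronic energy and in free energy alike: the order holds.

How often such an estimate holds was counted on some computed cases of the class; for further cases it may hold less often.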